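The bonds to be made and broken are read off the labelled reaction `[CH:8]#[N+:7][NH-:9].CC[C:6]#[C:1]C(=O)OC>>CC[c:6]1[cH:8][n:7][nH:9][c:1]1C(=O)OC`. The step drawn here, read from left to right, is a 1,3-dipolar cycloaddition of a nitrile imine to an alkyne. Two new bonds form, C8-C6 and N9-C1, and no bond is lost outright. The nitrile imine `[CH:8]#[N+:7][NH-:9]` is a chain of three heavy atoms. C8 carries one hydrogen and is triply bonded to the middle atom N7, which bears the formal positive charge. N7 is singly bonded to N9, which carries one hydrogen and bears the formal negative charge. The two ends of this chain, C8 and N9, are the atoms that take up the new bonds. The alkyne `CC[C:6]#[C:1]C(=O)OC` has its triple bond between C6 and C1, and neither of these carbons bears a hydrogen. C6 carries an ethyl group; C1 carries a methyl ester group, attached through the carbonyl carbon. The pairing as drawn joins C8 to the ethyl-bearing C6 and N9 to the ester-bearing C1. At the saddle point the reacting atoms C8, N7, N9, C1 and C6 form a ring of five atoms. The triple bonds C8-N7 and C6-C1 of the two reactants are no longer triple in the product `CC[c:6]1[cH:8][n:7][nH:9][c:1]1C(=O)OC`, where both are bonds of a new five-membered ring of three carbons and two nitrogens. This product carries no formal charges. In it C6 bears the ethyl group, C1 the ester group, C8 and N9 their hydrogens, and N7 no substituent. Geometries from B3LYP-D3(BJ)/def2-SVP; on them electronic energies in the gas phase, barriers from the separated molecules. This step's barrier reads 10.0 kcal/mol at B3LYP/def2-SVP and 4.0 kcal/mol at B3LYP-D3(BJ)/def2-SVP, a move by -6.0 kcal/mol. Its class, 103 steps computed alike, has a median of -5.8 kcal/mol for that change, with eight of ten from -7.5 kcal/mol to -4.8 kcal/mol: this step lies inside that span. A next step of this class computed alike: its barrier at B3LYP/def2-SVP plus the class's median, give or take 1.7 kcal/mol, is what to expect at B3LYP-D3(BJ)/def2-SVP: it held in eight of ten or more of these steps. On this step itself 10.0 kcal/mol with the median added gives 4.2 kcal/mol, 0.2 kcal/mol from the 4.0 kcal/mol at B3LYP-D3(BJ)/def2-SVP: within that allowance; without the median added the miss is 6.0 kcal/mol; this step is itself among the 103 steps counted.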